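A: Read the groups off the drawing, `c1cc(ccc1[N+](=O)[O-])N1C[N:8]2[C@@H](CCC2)C1=O.C[CH2:6][Br:7]>>C[CH2:6][N@+:8]12CCC[C@H]1C(=O)N(c1ccc([N+](=O)[O-])cc1)C2.[Br-:7]`. N8 sits at a ring fusion and carries three carbons: a ring methylene, the methine next to the carbonyl, and the methylene that bridges to the nitrogen bearing the nitrophenyl group. C6 carries Br7 and a methyl group.

B: And what changes between the two sides?

A: N8-C6 forms and C6-Br7 breaks. N8 bears a positive formal charge in the product, and Br7 stands as bromide. What happens here is an SN2 attack on an alkyl halide by a tertiary amine.

B: Two neutral molecules on the left, two ions on the right. What is open, then? How high is the barrier, in which kind of energy, and counted from where?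

A: Throughout, gas-phase electronic energy is meant, counted from the separated molecules, save where noted. OrbMol v2 (a neural network potential) provided energies and geometries. The calculation places the saddle point at a 29.1 kcal/mol barrier, in electronic energy, above the isolated molecules. One starting conformer stands behind the barrier.

B: That is the bare electronic energy. What does the saddle point stand at in free energy, and how are the soft vibrations handled there?

A: Each vibration is treated as lying between an oscillator and a free rotor, and the softer the vibration, the closer to the rotor. The computed figure is a 42.9 kcal/mol barrier, in free energy (Grimme's treatment of low modes, 298 K, 1 atm), above the separate molecules. Set side by side, free energy in place of electronic energy raises the barrier measured from the isolated molecules by 13.8 kcal/mol.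

B: And counted from the two partners as a pair?

A: Then the saddle point stands at a 31.9 kcal/mol barrier, in electronic energy, above the partners' complex. Put as a gap between the two zeros, the electronic barrier is 2.8 kcal/mol higher from the complex of the two partners than from the separate molecules.

B: And the free energy from that same pair?

A: There the calculation returns a 34.0 kcal/mol barrier, in free energy, above the complex of the two partners. The potential approximates ωB97M-V in def2-TZVPD.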